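Let us begin with what the forecaster can see and what it cannot. It has the two structures, the bonds that change, the level, the medium and the question; it has no number from the calculation.

We put the step on the board as drawn: `FC(F)[CH2:5][OH:4].Cc1ccc(/[CH:9]=[N:8]/C)cc1>>FC(F)[CH:5]=[O:4].Cc1ccc([CH2:9][NH:8]C)cc1`. As drawn, from left to right, this step is an uncatalysed transfer of two hydrogens from an alcohol to an imine. Partner A is `[OH:4][CH2:5]C(F)F`, which bears H5, O4, H4 and C5, and partner B is `C/[N:8]=[CH:9]/c1ccc(C)cc1`, which bears N8 and C9.

Partner A carries a difluoromethyl group on C5, and C5 also bears H5 and the oxygen O4, which in turn bears H4. Partner B has C9 doubly bonded to N8, a para-methylphenyl ring on C9 and a methyl group on N8. We can read off the drawing what must happen. H5 leaves C5 and lands on C9. H4 leaves O4 and lands on N8. Two bonds form, H5-C9 and H4-N8, and two break, H5-C5 and O4-H4. C5-O4 rises to a double bond and C9-N8 drops to a single bond.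

Now we follow the forecaster from the drawing to a barrier. The forecaster reasoned that these neutral closed-shell partners would have no metal or acid to polarize the imine or to deprotonate the alcohol. It expected H5 to have to travel between two poorly polarized carbons. The forecaster pictured the reacting atoms pinched together against electrostatic resistance. The difluoromethyl group should pull electron density from the departing hydrogen, and that should make partner A a reluctant giver. The ring on C9 and the methyl on N8 should help, but the forecaster thought these gains would leave the picture unchanged. The forecaster concluded with a single figure for the barrier.

Next come the lengths. The forecaster reasoned that the transfer of H4 to N8 should run ahead of the transfer of H5. It argued that N8 would be a good proton acceptor and that O4-H4 would be easy to stretch. The carbon-to-carbon transfer was thought to need a more stretched, symmetric arrangement. The forecaster expected H4-N8 to be the shorter of the two new bonds at the saddle point. It reasoned that the uneven progress of the two transfers would leave the saddle point roughly midway.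

Now we turn to the calculation. Unless something else is named, an energy here is an electronic energy at ωB97M-V/def2-TZVP on geometries from B3LYP-D3(BJ)/def2-SVP in the gas phase and a barrier is counted from the separated molecules. How high is the climb from the two partners? One set of structures, the saddle point and the minima on both sides as optimised at B3LYP-D3(BJ)/def2-SVP, gives a barrier in electronic energy above the separated molecules in the gas phase of 19.6 kcal/mol at B3LYP-D3(BJ)/def2-SVP, 24.6 kcal/mol at B3LYP-D3(BJ)/def2-TZVP, 19.0 kcal/mol at PBE0-D3(BJ)/def2-SVP, 27.6 kcal/mol at ωB97X-D/def2-TZVP and 29.7 kcal/mol at ωB97M-V/def2-TZVP. The blind forecast of 39.0 kcal/mol for the barrier in electronic energy above the separated molecules at ωB97M-V/def2-TZVP//B3LYP-D3(BJ)/def2-SVP in the gas phase was 9.3 kcal/mol too high.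

Across the whole step we get a reaction energy that comes to 7.1 kcal/mol between the separate, relaxed molecules of the two sides, in electronic energy at ωB97M-V/def2-TZVP//B3LYP-D3(BJ)/def2-SVP in the gas phase.

Let us take the two partners apart at the saddle point and look at what each one pays. The electronic distortion energy of partner A at B3LYP-D3(BJ)/def2-SVP in the gas phase, 92.0 kcal/mol, is larger than that of partner B, 11.5 kcal/mol. Against that the calculation sets an electronic interaction energy of -84.0 kcal/mol between the two distorted partners at the transition state at B3LYP-D3(BJ)/def2-SVP in the gas phase.

Now the geometry of the saddle point, with the new bond to H5 on the board. The product has H5-C9 at 1.11 Å at the product end of the path, and the optimised saddle point has H5-C9 at 1.51 Å at the transition state. The forecast of 1.42 Å for H5-C9 was 0.09 Å too short, which counts as a hit.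

On the nitrogen side we write H4-N8 at 1.02 Å at the product end of the path and, at the saddle point, H4-N8 at 1.08 Å at the transition state. The forecast of 1.25 Å for H4-N8 was 0.17 Å too long.

The two bonds that break start from H5-C5 at 1.11 Å at the reactant end of the path and O4-H4 at 0.99 Å. At the saddle point we find H5-C5 at 1.29 Å at the transition state and O4-H4 at 1.57 Å.

For the next question we need a scale: by bond order is meant the Wiberg bond order in the IAO basis, by charge the IAO charge, at B3LYP-D3(BJ)/def2-SVP. Around H4 the calculation has H4-N8 with a bond order of 0.72 at the transition state and O4-H4 with a bond order of 0.17. Around H5 we read H5-C9 with a bond order of 0.34 and H5-C5 with a bond order of 0.55. The two heavy-atom bonds appear as C5-O4 with a bond order of 1.36 and C9-N8 with a bond order of 1.34.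

On the charge side, partner A has taken up 0.08 e of charge at the transition state, and partner B has given up 0.08 e of charge at the transition state.

How far has each bond come? H4-N8 stands at 78% of its change in bond order at the transition state, and O4-H4 stands at 80% of its change in bond order. H5-C9 stands at 37% of its change in bond order, and H5-C5 stands at 41% of its change in bond order. The path has a single stage. On average the four forming and breaking bonds stand at 59% of their change in bond order at the transition state. The blind forecast that the transition state would be central holds: the saddle point is central.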